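The reactant end of the path is the thiono compound `N#Cc1ccc([C:9](=[S:7])[O:5][c:2]2ccccc2)cc1`. Its carbon C9 is joined to three neighbours: S7 by a double bond, O5 by a single bond, and a benzene ring that carries a cyano group in the para position. O5 is also joined to C2, one carbon of an unsubstituted phenyl ring, and S7 is bonded to C9 alone. The change as drawn is `N#Cc1ccc([C:9](=[S:7])[O:5][c:2]2ccccc2)cc1>>N#Cc1ccc([C:9]([S:7][c:2]2ccccc2)=[O:5])cc1`. The step drawn here, read from left to right, is a 1,3 shift of an aryl group from oxygen to sulfur in O-aryl thiono compounds. Both sides of the arrow hold one species with the same atoms, connected differently. On the right, S7 carries the phenyl ring through C2, and O5 has C9 as its sole neighbour. C2 is joined to O5 on the left and to S7 on the right, so C2-S7 forms and C2-O5 breaks. C9 keeps O5 and S7 as neighbours on both sides, so the group that moves is the phenyl ring, attached through C2. At C9 the drawing shifts the double bond: C9-S7 drops to a single bond and O5-C9 rises to a double bond. The cyano group and the para-substituted ring are drawn alike on both sides. Neither ring is opened or closed in the drawing: each of the two six-membered rings appears on both sides.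

The path itself comes next. Throughout, the level is B3LYP-D3(BJ)/def2-SVP in the gas phase, the energies are given in electronic energy and a barrier is counted from the minimum at the reactant end of the path, unless something else is named. In addition, by bond order is meant the Wiberg bond order in the IAO basis, by charge the IAO charge. Along the path the bonds change in one stage. The two bonds to watch meet at C2. What lengths and bond orders do C2-S7 and C2-O5 have in the middle part of the stretch in which the bonds change? At 48% of the stretch of the path in which the bonds change, the electronic energy at B3LYP-D3(BJ)/def2-SVP in the gas phase is 42.6 kcal/mol above the minimum at the reactant end of the path, with C2-S7 at 2.30 Å (bond order 0.52), C2-O5 at 1.89 Å (0.42). Where does the transition state lie on this path? The two forming and breaking bonds have made 54% of their change in bond order at the transition state, on average: by that measure (under 40% early, over 60% late) it is central; where it lies on the way, in per cent of the stretch, is another measure. On the stretch itself, 48% of the stretch of the path in which the bonds change lies before the transition state. How high is the barrier that the molecule has to cross? The calculation gives a 42.6 kcal/mol barrier at B3LYP-D3(BJ)/def2-SVP in the gas phase, in electronic energy, above the minimum at the reactant end of the path. Beside it stands a 44.1 kcal/mol barrier at ωB97M-V/def2-TZVP//B3LYP-D3(BJ)/def2-SVP in the gas phase, in electronic energy, above the minimum at the reactant end of the path. What remains of C2-O5 further along the path, and how far has C2-S7 come? At 76% of the stretch of the path in which the bonds change, the electronic energy at B3LYP-D3(BJ)/def2-SVP in the gas phase is 30.9 kcal/mol above the minimum at the reactant end of the path, with C2-S7 at 2.12 Å (bond order 0.85), C2-O5 at 2.13 Å (0.11). The path goes on beyond the point at 76% of that stretch: the energy there is still 39.7 kcal/mol above the minimum at the product end of the path. The step has a -8.8 kcal/mol reaction energy at B3LYP-D3(BJ)/def2-SVP in the gas phase, in electronic energy, between the minima at the two ends of the path.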